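`C[CH-:7]/[NH+:5]=[N:3]\O.C[CH2:6]C`

C7-C6, N3-H6 and C6-H6 are the bonds to sort out in `C[CH-:7]/[NH+:5]=[N:3]\O.C[CH2:6]C>>C[CH:7]([NH:5][NH:3]O)[CH:6](C)C`. The class of this step gathers steps that start from two molecules, drawn from a public data set and recomputed alike, in each of which, as here, a carbon-carbon bond forms, a hydrogen-nitrogen bond forms, a carbon-hydrogen bond breaks and a nitrogen-nitrogen double bond becomes a single bond. Of a structure only the changing bonds, and which of them have an atom in common, decide on membership; 9 non-hydrogen atoms is the largest member's size. Now the drawing itself. One molecule is an open chain of five heavy atoms: a methyl group on C7, then N5, then N3, then a hydroxyl oxygen. C7 carries one hydrogen and a formal negative charge. N5 carries one hydrogen and a formal positive charge, and it is double-bonded to N3, so the molecule is neutral overall, with its two charges on neighbouring atoms. N3 bears the hydroxyl group and no hydrogen. The other molecule is propane, and C6 is its central carbon, with two methyl groups and two hydrogens, one of them H6. C7 meets C6, and H6 passes from C6 to N3 in the same step: two bonds form and one breaks. In the product C7-C6 is the new carbon-carbon bond and N3-H6 the new bond to nitrogen. C7 now bears a methyl group, a hydrogen, N5 and C6, with no charge; C6 keeps one hydrogen; N5 is neutral and joined by a single bond to N3, which bears the former H6 and the hydroxyl group. On geometries from B3LYP-D3(BJ)/def2-SVP throughout: electronic energies in the gas phase, with barriers from the separated molecules. The barrier of this step: 41.6 kcal/mol at B3LYP-D3(BJ)/def2-SVP; 42.7 kcal/mol at ωB97M-V/def2-TZVP; the move, +1.1 kcal/mol. Of its class 44 steps are computed alike: for them that move has a median of +2.3 kcal/mol, and eight of ten lie between +0.8 kcal/mol and +4.4 kcal/mol: this step lies inside that span. What carries over to a next step computed alike is the barrier at B3LYP-D3(BJ)/def2-SVP plus the class's median, with an allowance of 2.1 kcal/mol, as an estimate of the barrier at ωB97M-V/def2-TZVP: the sum lay that near in eight of ten or more of the steps counted. If nothing is added, this step's barrier at B3LYP-D3(BJ)/def2-SVP is 1.1 kcal/mol off the one at ωB97M-V/def2-TZVP; the class's median added gives a sum of 43.9 kcal/mol, 1.2 kcal/mol away: within the allowance; for this one step adding the median widens the miss. This step is itself among the 44 steps counted.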